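What does it cost to get from the left-hand structure to the right-hand one in `CO[C@H:9]1[CH2:5][C:4](c2ccccc2)=[N:1]1>>CO/[CH:9]=[N:1]\[C:4](c1ccccc1)=[CH2:5]`?

As drawn, from left to right, this step is a four-electron ring opening of a 1-azetine.

Begin with what the drawing settles. The reactant holds a four-membered ring of N1, C4, C5 and C9. C9 carries a methoxy group and a hydrogen, C5 is a methylene carbon, and C4 carries the phenyl group and a double bond to N1. In the product the ring is gone and an open chain runs C5, C4, N1, C9, with the methylene end at C5 and the methoxy group still on C9. Four bonds are involved. C5-C9 breaks, C5-C4 rises to a double bond, N1-C9 rises to a double bond, and C4-N1 drops to a single bond.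

A drawing gives only the two ends, and the path between them is still open. How far must C5-C9 stretch to reach the top? Have the other three bonds moved by that point, or do they wait for the break? Does charge shift between the two carbons that part company? And how high is the top?

The bond orders are of Wiberg's kind, in the IAO basis and the charges are IAO charges, at B3LYP-D3(BJ)/def2-SVP.

Take the breaking bond on its own. The ring starts with C5-C9 at 1.57 Å at the reactant end of the path, and the saddle structure has C5-C9 at 2.16 Å at the transition state. In bond order, the calculation finds a C5-C9 bond order of 0.49, and C5-C9 stands at 50% of its change in bond order.

The other three bonds need checking at the same structure, which has a C5-C4 bond order of 1.27, an N1-C9 bond order of 1.23 and a C4-N1 bond order of 1.50.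

Now the charge question, atom by atom, comparing each carbon with itself in the ring. C5 carries a charge of -0.32 e on C5 at the reactant end of the path and a charge of -0.44 e on C5 at the transition state. C9, the carbon bearing the methoxy group, carries a charge of 0.21 e on C9 at the reactant end of the path and a charge of 0.25 e on C9 at the transition state.

Is this structure a genuine saddle, and where does it lie between ring and chain? It has a single imaginary frequency of 659i cm-1. As for its place, the saddle point is central, and the path runs in one stage.

That leaves the cost asked about at the start, and a cost needs a convention: the level is ωB97M-V/def2-TZVP//B3LYP-D3(BJ)/def2-SVP in the gas phase and the energies are given in electronic energy, unless something else is named; a barrier is counted from the minimum at the reactant end of the path.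

The climb out of the ring comes to a barrier of 37.1 kcal/mol in electronic energy above the minimum at the reactant end of the path at ωB97M-V/def2-TZVP//B3LYP-D3(BJ)/def2-SVP in the gas phase.

And where does the open chain end up against the ring? The step closes with a -4.0 kcal/mol reaction energy in electronic energy between the minima at the two ends of the path at ωB97M-V/def2-TZVP//B3LYP-D3(BJ)/def2-SVP in the gas phase.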